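Bonds to make and break, reading off `C/[C:6](O)=[N:9]\[NH:4][CH:1]=O>>C[C:6]1(O)[N:9]([CH:1]=O)[NH:4]1`: N4-C6 and C1-N9 form, N4-C1 breaks, and the C6-N9 double bond drops to a single bond. By its class are meant the steps of two public data sets, computed anew, that share its pattern of bonds formed, broken and changed in order between the same elements. Now what sits on the atoms. The reactant is a neutral open chain, no ring anywhere, no charges drawn. C6 carries a methyl group and a hydroxyl group, and its double bond goes to N9. N9 has no hydrogen; its other neighbour is N4, the second nitrogen of the chain. N4 carries one hydrogen and is tied to C1. C1 is the carbon of a formyl group: one hydrogen, one doubly bonded oxygen, and N4 as its third neighbour. Note the bond between the two nitrogens: it is drawn on both sides of the arrow and takes no part in the change. Same for the methyl group, the hydroxyl group and the carbon-oxygen double bond of the formyl group: each stays where it is drawn. No hydrogen changes its atom in this step either. What happens is the formyl group shifting from N4 onto the neighbouring nitrogen N9, while N4 picks up C6 as a new partner. At the saddle point the reacting atoms C1, N4, C6 and N9 form a ring of four atoms. The product has a new three-membered ring made of C6, N9 and N4. C6 now bears the methyl group, the hydroxyl group and both ring nitrogens; N9 bears the formyl group; N4 bears its hydrogen. Gas phase, electronic energies, barriers from the minimum at the reactant end of the path; the geometries come from B3LYP-D3(BJ)/def2-SVP. This step's barrier is 73.0 kcal/mol at B3LYP/def2-SVP and 73.4 kcal/mol at B3LYP-D3(BJ)/def2-SVP: it moves by +0.4 kcal/mol. Among the 101 steps of its class computed alike the median move is -0.6 kcal/mol; between -1.7 kcal/mol and +0.2 kcal/mol lie eight of ten: this step lies over the upper end of that span. The barrier at B3LYP/def2-SVP with the class's median added came within 1.1 kcal/mol of the barrier at B3LYP-D3(BJ)/def2-SVP in eight of ten or more of these steps: allow for as much on a next step of the class. For this step the sum is 72.4 kcal/mol and the barrier at B3LYP-D3(BJ)/def2-SVP 73.4 kcal/mol: 1.0 kcal/mol apart, within the allowance; that allowance is the span's longer side: a step can lie beyond the nearer end of the span and within the allowance; without the median added the miss is 0.4 kcal/mol; this step is itself among the 101 steps counted.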